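Look at what sits around the reacting atoms, and keep the drawing in front of you: `COC(OC)[C@H:9](C)[C:1](=O)[N:4]=[N+:3]=[N-:5]>>COC(OC)[C@H:9](C)[N:4]=[C:1]=O.[N:3]#[N:5]`. C1 is a carbonyl carbon: it carries its oxygen and is joined to C9 on one side and to N4 on the other. What hangs on N4? The azide chain runs from N4 through N3 to N5, with a positive formal charge on N3 and a negative one on N5. And what hangs on C9? You find one hydrogen, a methyl group and a carbon bearing two methoxy groups, with C1 as the remaining substituent, and C9 is drawn as a stereocentre. The step drawn here, read from left to right, is a Curtius rearrangement.

You have one molecule on the left, the acyl azide `COC(OC)[C@H:9](C)[C:1](=O)[N:4]=[N+:3]=[N-:5]`, and two on the right, the isocyanate `COC(OC)[C@H:9](C)[N:4]=[C:1]=O` and dinitrogen `[N:3]#[N:5]`. Which bonds change? Two bonds break, C9-C1 and N4-N3, and one new bond forms, C9-N4. C1-N4 rises to a double bond. N3-N5, drawn double in the azide, is drawn triple in the product molecule, which carries no formal charge. What about the groups on C9? The hydrogen, the methyl group and the carbon with its two methoxy groups stay attached and take part in none of these bond changes. And what is new in the organic product? C9 now bears N4 where it bore C1, and C1 now bears two double bonds, one to N4 and one to its oxygen.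

Gas phase, electronic energies, barriers from the reactant at its lowest located minimum; the geometries come from B3LYP-D3(BJ)/def2-SVP. This step's barrier is 34.6 kcal/mol at B3LYP/def2-SVP and 34.7 kcal/mol at B3LYP-D3(BJ)/def2-SVP: it moves by +0.1 kcal/mol. For that change the class's median is +0.3 kcal/mol over 203 steps computed alike; eight of ten lie between -0.2 kcal/mol and +0.6 kcal/mol; this step lies inside that span. The class's median move, +0.3 kcal/mol, is small: what counts on a next step of this class computed alike is the allowance: the barrier at B3LYP/def2-SVP with the median added came within 0.5 kcal/mol of the barrier at B3LYP-D3(BJ)/def2-SVP in eight of ten or more of these steps. On this step itself 34.6 kcal/mol with the median added gives 34.9 kcal/mol, 0.2 kcal/mol from the 34.7 kcal/mol at B3LYP-D3(BJ)/def2-SVP: within that allowance. With the geometries unchanged, a better level, ωB97M-V/def2-TZVP, gives this step a barrier of 26.8 kcal/mol.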